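Visible to the forecaster: the structures, the bonds that change, the level and the medium. Hidden from it: every number of the calculation. The drawn step is `C([N:1]([C@@H]1[C@H]([C@@H](O)[C@@H]([C@H]2COC(=O)N21)O)O)CCC[CH2:9][Br:8])CCCCCCC>>C1[C@H]2N(C(=O)O1)[C@H]([N+:1]1(CCCCCCCC)CCC[CH2:9]1)[C@H]([C@H]([C@@H]2O)O)O.[Br-:8]`. Read left to right, the step is a cyclisation in which an amine expels bromide from its own chain. Reading the drawing: N1 carries an octyl chain, a four-carbon arm that ends in C9 and Br8, and a carbon of a six-membered ring with three hydroxyl groups. That ring is fused to a cyclic carbamate. The new bond N1-C9 forms and C9-Br8 breaks. The product is a cation with a new five-membered ring, and bromide stands apart as the anion.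

Now the forecast. The forecaster reasoned that two neutral-looking ends must separate into a cation and an anion in the gas phase. It assumed that nothing would stabilise this developing charge. That should give a late, strongly polarised transition state, with C9-Br8 well stretched and N1-C9 fairly advanced. The forecaster judged C9 to be unhindered, and it thought the tether would make the approach cheap in free energy. The neighbouring oxygen substituents should lower the nucleophilicity of N1 somewhat. The forecaster argued that a weak contact between the leaving bromide and a hydroxyl group would matter most for lowering the barrier, but it expected only partial relief. The forecaster concluded with one barrier and one length for each changing bond.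

Both energies and geometries were produced by a neural network potential, OrbMol v2. Energies are gas-phase free energy (298 K and 1 atm, low modes treated after Grimme), counted from the minimum on the reactant side.

For the ring closure the calculation finds a barrier of 33.2 kcal/mol. The blind forecast of 25.0 kcal/mol for the barrier ended up 8.2 kcal/mol too low. The energy of the step comes with a 16.2 kcal/mol reaction energy from start to end of the path, with the products together as an ion pair. The path started from a single starting conformer.

Next, the bonds. Bond orders are Wiberg's, taken from GFN2-xTB. The saddle point carries a C9-Br8 bond order of 0.51 at the transition state, beside an N1-C9 bond order of 0.35.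

Now the lengths, the carbon-bromine bond first. The computed structures have C9-Br8 at 1.95 Å at the reactant end of the path, beside C9-Br8 of length 2.58 Å at the transition state. The forecast of 2.55 Å for C9-Br8 ended up 0.03 Å too short. The new bond appears with N1-C9 of length 1.54 Å in the path's last minimum, beside an N1-C9 length of 2.00 Å in the transition structure. The guess of 2.05 Å for N1-C9 ended up 0.05 Å too long. The potential aims to copy ωB97M-V with def2-TZVPD. The reaction energy is uphill only because nothing solvates the ions in the gas phase: in a polar solvent such a ring closure runs downhill, to the ammonium salt.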